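Phenoxy member: `CO[C:5]([O:4][CH2:3][C:8](Oc1ccccc1)=[CH2:9])=[S:2]>>CO[C:5](=[O:4])[S:2][CH2:9][C:8](Oc1ccccc1)=[CH2:3]`. 3-methoxyphenyl member: `COc1cccc([C:8](=[CH2:9])[CH2:3][O:4][C:5](OC)=[S:2])c1>>COc1cccc([C:8]([CH2:9][S:2][C:5](OC)=[O:4])=[CH2:3])c1`. Each of the two reactions drawn here, read from left to right, is a [3,3] rearrangement of an O-allylic thiono compound to the S-allylic thiolo compound, drawn as one step.

Same in both: the reacting core. C5 carries a methoxy group, the thione sulfur S2 and the oxygen O4. O4 links C5 to the methylene C3, C3 is bonded to C8, and C8 has a double bond to the terminal methylene C9. So S2, C5, O4, C3, C8 and C9 are the reacting atoms, and at the transition state they form a ring of six atoms, a chair, in the phenoxy member and the 3-methoxyphenyl member alike. The drawn changes are also shared: S2-C9 forms and O4-C3 breaks. In the same step, C5-O4 rises to a double bond, S2-C5 drops to a single bond, C3-C8 rises to a double bond and C8-C9 drops to a single bond.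

One group differs, the one on C8. C8 is the middle carbon of the allyl unit: it makes and breaks no bond itself, and it is next to both C3 and C9, where bonds break and form. In the phenoxy member, C8 is bonded to an oxygen that carries a phenyl ring. In the 3-methoxyphenyl member, C8 is bonded directly to a ring carbon, with the methoxy group meta to that carbon. Each product has a methoxycarbonyl group on S2, C9 as the methylene between S2 and C8, C3 as the new terminal methylene, and the varied group still on C8.

For either member a barrier is the height above the reactant at its lowest located minimum; which barrier is the lower is said only for gaps over 1.0 kcal/mol; one set of geometries, from B3LYP-D3(BJ)/def2-SVP, serves both levels; all barriers here are electronic energies in the gas phase. For the phenoxy member the barrier at M06-2X/def2-TZVP is 36.1 kcal/mol, for the 3-methoxyphenyl member it is 32.2 kcal/mol; the 3-methoxyphenyl member's is the lower by 3.9 kcal/mol. The phenoxy member comes to a barrier of 34.9 kcal/mol at ωB97M-V/def2-TZVP, the 3-methoxyphenyl member to one of 31.2 kcal/mol: the two lie 3.7 kcal/mol apart, and the 3-methoxyphenyl member has the lower barrier. The barriers move by -1.2 kcal/mol for the phenoxy member and by -1.0 kcal/mol for the 3-methoxyphenyl member between M06-2X/def2-TZVP and ωB97M-V/def2-TZVP: the gap (the 3-methoxyphenyl member's barrier less the phenoxy member's) goes from -3.9 kcal/mol to -3.7 kcal/mol and so moves by 0.2 kcal/mol. With 143 pairs of 121 reactions of this class counted, a gap moves by 0.2 kcal/mol in the median where a barrier moves by 1.2 kcal/mol (sizes alone), and by 0.4 kcal/mol or less in eight pairs of ten; of the 80 pairs whose gap is called at M06-2X/def2-TZVP, the order at ωB97M-V/def2-TZVP is the same in 73, the reverse in none and too close to call in 7; this pair is one of those counted. Where a further pair of the class comes in, carry the gap over from M06-2X/def2-TZVP to ωB97M-V/def2-TZVP unchanged and allow 0.4 kcal/mol, which covers eight cases of ten; the barriers themselves move at least twice as far: 1.2 kcal/mol in the median against 0.2 kcal/mol; what is counted is what the change of level does to a pair's gap, not the error of either level. For this pair the gap's move is 0.2 kcal/mol: within the 0.4 kcal/mol that covers eight cases of ten; the order of the two holds, with the 3-methoxyphenyl member the lower at M06-2X/def2-TZVP as at ωB97M-V/def2-TZVP.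

How often such an estimate holds was counted on some computed cases of the class; for further cases it may hold less often.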